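`Cl[C:6]#[N+:2][O-:8].N#CC[N:4]=[CH2:1]>>N#CC[N:4]1[C:6](Cl)=[N:2][O:8][CH2:1]1`

`[CH:6]#[N+:2][O-:8].N#CC[N:4]=[CH2:1]>>N#CC[N:4]1[CH:6]=[N:2][O:8][CH2:1]1`

The two reactions shown share their class: either one, taken from left to right as drawn, is a 1,3-dipolar cycloaddition of a nitrile oxide to an imine.

The one change between the two: C6 bears a chlorine atom in the chloro member and a hydrogen atom in the hydrogen member. Left-hand side, both members: two molecules, the nitrile oxide, with C6 triple-bonded to N2, a positive charge on N2 and a negative charge on O8, and the imine, with N4 double-bonded to C1 and a cyanomethyl group on N4. Right-hand side: one neutral molecule, a ring of five atoms, C6, N2, O8, C1 and N4. New bonds: C6-N4 and O8-C1. C6-N2 is a double bond on the right-hand side, N4-C1 drops to a single bond, and the two charges are gone. The chlorine or hydrogen sits directly on C6, an atom whose bonds change, on both sides; in the ring, C6 stands between N2 and N4.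

Two reaction energies within 1.0 kcal/mol of each other are too close to call; otherwise the more negative one is named as the lower; the level B3LYP-D3(BJ)/def2-SVP and electronic energy are common to the four reaction energies; structures are not part of the comparison: reactants and products are the gas-phase ones in both media; for both members the reaction energy is taken between the separate, relaxed molecules of the two sides, right-hand side less left-hand side.

For the reaction energy in the gas phase the calculation returns -47.6 kcal/mol for the chloro member and -40.0 kcal/mol for the hydrogen member, so that the chloro member lies 7.6 kcal/mol lower.

In a conductor-like polarizable continuum model of toluene, -48.0 kcal/mol is computed as the reaction energy of the chloro member, -40.2 kcal/mol as that of the hydrogen member: the chloro member is lower in reaction energy by 7.8 kcal/mol.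

Run the hydrogen member's reaction forwards and the chloro member's backwards, on paper: the energy of that exchange is the hydrogen member's reaction energy less the chloro member's.

As the medium changes, the chloro member's reaction energy shifts by -0.4 kcal/mol, the hydrogen member's by -0.2 kcal/mol; the difference was +7.6 kcal/mol and becomes +7.8 kcal/mol: a change of 0.2 kcal/mol.

For this class the count runs over 81 pairs, which draw on 67 reactions: this change of medium shifts a reaction energy by 0.4 kcal/mol and the difference within a pair by 0.4 kcal/mol, median sizes; in eight pairs out of ten the difference changes by at most 0.7 kcal/mol; of 67 pairs with a lower member in the gas phase, that member is still the lower in the conductor-like model of toluene in 66, the other one in none, and the call is too close in 1; the pairs counted for the class include this pair.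

For one more pair from the class, the difference in the conductor-like model of toluene can be put equal to the one in the gas phase, a rule that is off by 0.7 kcal/mol or less eight times out of ten; in 66 of the 67 ranked pairs the lower member stays the same; single reaction energies are shifted no more than differences in this class: 0.4 kcal/mol against 0.4 kcal/mol in the median; whether the continuum model is right in itself, these counts do not say.

This pair: a change of 0.2 kcal/mol in the difference, within the 0.7 kcal/mol that covers eight pairs in ten; the chloro member stays the lower member, in the gas phase and in the conductor-like model of toluene.

How often such an estimate holds was counted on some computed cases of the class; for further cases it may hold less often.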